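`C[C@]1(Br)C[C@H:2]2[CH:4]=[CH:9][C@@H:6]1[C:5](=O)[O:7]2`

A: Start with the drawing. C5 is a carbonyl carbon joined to O7 and to C6, and O7 is joined to C2, so an ester bridge spans the carbon ring. C2 carries a hydrogen and has a methylene group and C4 as neighbours. C6 carries a hydrogen and stands next to C9 and to the ring carbon that bears the methyl group and the bromine. C4 and C9 are joined by the one double bond of the ring.

B: How large is the carbon ring?

A: It has six members.

B: What does the step do to all that?

A: The drawn step is `C[C@]1(Br)C[C@H:2]2[CH:4]=[CH:9][C@@H:6]1[C:5](=O)[O:7]2>>O=[C:5]=[O:7].C[C@]1(Br)C[CH:2]=[CH:4][CH:9]=[CH:6]1`. The step drawn here, read from left to right, is a retro-Diels-Alder loss of carbon dioxide from the bicyclic adduct of a 2-pyrone and an alkene. C6-C5 and C2-O7 break, and C5 and O7 leave as carbon dioxide. In the same step O7-C5 rises to a double bond, C4-C2 and C6-C9 rise to a double bond, and C9-C4 drops to a single bond.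

B: What would someone predict with only those structures in hand?

A: The forecaster expected a single concerted transition state, an asynchronous one. The forecaster reasoned that C2-O7 should be the weaker of the two breaking bonds. It reasoned that allylic character at C2 and the lone pairs on O7 should assist that cleavage. The forecaster expected C6-C5 to lag, since C5 would gain little until the carbon dioxide fragment linearized.

B: And the position of the saddle, and its height?

A: The forecaster argued that an exothermic fragmentation of this kind should have a transition state roughly midway, with both bonds stretched and neither severed. The forecaster concluded that the transition state would be central. The forecaster inferred the height from what thermal loss of carbon dioxide from bridged lactones should typically cost.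

B: Then follow the path. How many stages does it run in?

A: The blind forecast that the path would run in one stage holds: the path runs in one stage. The level is B3LYP-D3(BJ)/def2-SVP in the gas phase, the energies are given in electronic energy and a barrier is counted from the minimum at the reactant end of the path, unless something else is named. By bond order is meant the Wiberg bond order in the IAO basis.

B: What are C6-C5 and C2-O7 like at the opening of the stretch?

A: 3% into the stretch of the path in which the bonds change, the electronic energy at B3LYP-D3(BJ)/def2-SVP in the gas phase stands at 7.1 kcal/mol above the minimum at the reactant end of the path; C6-C5 is 1.54 Å long (bond order 0.90), C2-O7 is 1.63 Å long (0.80).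

B: Where does the transition state lie?

A: The transition state lies at 50% of the stretch of the path in which the bonds change. The blind forecast that the transition state would be central holds: at the transition state the two breaking bonds stand, on average, at 53% of their change in bond order; under 40% counts as early and over 60% as late, so it is central; the per cent of the stretch measures something else, the place on the way.

B: Do C2-O7 and C6-C5 change together or one after the other?

A: The blind forecast that C2-O7 would change before C6-C5 along the path holds: along the path C6-C5 lags behind C2-O7. C2-O7 reaches half of its change at 38% of the stretch of the path in which the bonds change, and C6-C5 reaches half of its change at 59% of that stretch.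

B: How high is the climb to that saddle?

A: The calculation gives a barrier that comes to 37.3 kcal/mol in electronic energy above the minimum at the reactant end of the path at ωB97M-V/def2-TZVP//B3LYP-D3(BJ)/def2-SVP in the gas phase. Beside it stands a barrier that comes to 30.3 kcal/mol in electronic energy above the minimum at the reactant end of the path at B3LYP-D3(BJ)/def2-SVP in the gas phase. The blind forecast of 32.0 kcal/mol for the barrier in electronic energy above the minimum at the reactant end of the path at B3LYP-D3(BJ)/def2-SVP in the gas phase turned out 1.7 kcal/mol too high, which counts as a hit.

B: Further on, what do C6-C5 and C2-O7 show?

A: 75% into the stretch of the path in which the bonds change, the electronic energy at B3LYP-D3(BJ)/def2-SVP in the gas phase stands at 22.1 kcal/mol above the minimum at the reactant end of the path; C6-C5 is 2.07 Å long (bond order 0.26), C2-O7 is 2.38 Å long (0.07). The path goes on beyond the point at 75% of that stretch: the energy there is still 33.7 kcal/mol above the minimum at the product end of the path. The step has a -11.6 kcal/mol reaction energy in electronic energy between the minima at the two ends of the path at B3LYP-D3(BJ)/def2-SVP in the gas phase.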